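The reactant end of the path holds two partners, the nitrone `C/[CH:4]=[N+:3](/C)[O-:2]` and the alkene `O=[N+]([O-])/[CH:5]=[CH:6]/C(F)(F)F`. In the nitrone, C4 carries a methyl group and one hydrogen and is joined by a double bond to N3. N3 carries the second methyl group and the oxygen O2; as drawn, N3 has a formal positive charge and O2 a formal negative one. In the alkene, C5 and C6 are joined by a double bond and each carries one hydrogen. C5 bears the nitro group, C6 bears the trifluoromethyl group, and the two groups are trans across the double bond. The reaction as drawn is `C/[CH:4]=[N+:3](/C)[O-:2].O=[N+]([O-])/[CH:5]=[CH:6]/C(F)(F)F>>C[C@H:4]1[N:3](C)[O:2][C@@H:6](C(F)(F)F)[C@@H:5]1[N+](=O)[O-]`. As drawn, from left to right, this step is a 1,3-dipolar cycloaddition of a nitrone to an alkene.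

Comparing the two sides of the drawing, C4 has to bond to C5 and O2 has to bond to C6. C4-C5 forms and O2-C6 forms, and these two new bonds tie the partners into a ring of five atoms: O2, N3, C4, C5 and C6, in that sequence around the ring. C4-N3 drops to a single bond, and C5-C6 drops to a single bond. In the ring as drawn, N3 is neutral and keeps its methyl group, C4 keeps its methyl group, C5 its nitro group and C6 its trifluoromethyl group, and C4, C5 and C6 are stereocentres. The transition state of this path has the endo shape.

In what comes next, the level is B3LYP-D3(BJ)/def2-SVP in the gas phase, the energies are given in electronic energy and a barrier is counted from the complex of the two partners, unless something else is named. For the bonds, the bond orders are of Wiberg's kind, in the IAO basis. The atoms to look at are the pair C4 and C5 and the pair O2 and C6: 1% into the stretch of the path in which the bonds change, the electronic energy at B3LYP-D3(BJ)/def2-SVP in the gas phase stands at 1.6 kcal/mol above the complex of the two partners; C4-C5 is 2.81 Å long (bond order 0.06), O2-C6 is 2.32 Å long (0.14).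

Where, on the way to the new bonds C4-C5 and O2-C6, does the transition state lie? The transition state is reached at 52% of the stretch of the path in which the bonds change. How far have the bond changes at C4, C5, O2 and C6 come there? Judged by how far the bond changes have come, the transition state is early. How high is the energy at the transition state joining C4 to C5 and O2 to C6? The calculation finds a barrier that comes to 8.9 kcal/mol above the complex of the two partners, in electronic energy at B3LYP-D3(BJ)/def2-SVP in the gas phase. Beside it stands a barrier that comes to 10.4 kcal/mol above the complex of the two partners, in electronic energy at ωB97M-V/def2-TZVP//B3LYP-D3(BJ)/def2-SVP in the gas phase. The path has a single stage.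

Beyond the transition state, the look goes back to C4-C5 and O2-C6: 98% into the stretch of the path in which the bonds change, the electronic energy at B3LYP-D3(BJ)/def2-SVP in the gas phase stands at 14.5 kcal/mol below the complex of the two partners; C4-C5 is 1.67 Å long (bond order 0.88), O2-C6 is 1.49 Å long (0.91). The path goes on beyond the point at 98% of that stretch: the energy there is still 6.4 kcal/mol above the minimum at the product end of the path. The calculation arrives at a -20.9 kcal/mol reaction energy between the minima at the two ends of the path, in electronic energy at B3LYP-D3(BJ)/def2-SVP in the gas phase.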